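I start with the drawing: `CCC(=O)[N-:4][N+:3](C)=[CH2:2].COC[C:5]#[CH:1]>>CCC(=O)[N:4]1[N:3](C)[CH2:2][CH:1]=[C:5]1COC`. N4 carries the acyl group and a formal negative charge. N3 carries a methyl group and a formal positive charge. C2 is a bare methylene end, double-bonded to N3. On the other molecule, C1 bears only hydrogen. C5 bears the methoxymethyl group. As drawn, from left to right, this step is a 1,3-dipolar cycloaddition of an azomethine imine to an alkyne. Partner A is `[CH2:2]=[N+:3](C)[N-:4]C(=O)CC`, which bears C2, N3 and N4, and partner B is `[CH:1]#[C:5]COC`, which bears C1 and C5.

Now the bonds. Two bonds form: C2-C1 and N4-C5. The product is a five-membered ring. C2-N3 drops to a single bond. C1-C5 drops to a double bond.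

What would one expect from the structures alone? The forecaster reasoned that C2 would be the more reactive end of partner A. C1 should be the more accessible end of the alkyne, since it has no substituent. The forecaster thought that sharing of the N4 lone pair with the carbonyl would restrain N4-C5. The substituent on C5 should restrain that contact as well. C2-C1 should therefore be further along than N4-C5 at the transition state. The forecaster guessed a length for each contact, with N4-C5 the longer of the two. The forecaster argued that the acyl group would raise the cost of distorting partner A. The alkyne should bring no activation, and the electronic match should be only fair. From these points the forecaster guessed a barrier above the complex of the two partners.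

I go to the saddle point now. It has a single imaginary frequency of 338i cm-1. The optimised structure shows lengths of 2.16 Å for C2-C1 and 2.42 Å for N4-C5 at the transition state. The forecast of 2.20 Å for C2-C1 was 0.04 Å too long, which counts as a hit. On the nitrogen-carbon contact: the forecast of 2.45 Å for N4-C5 was 0.03 Å too long, which counts as a hit.

I need a measure of progress next. The charges are IAO charges and the bond orders are of Wiberg's kind, in the IAO basis, at B3LYP-D3(BJ)/def2-SVP. How far has each new bond come? C2-C1 has covered 33% of the way to its product bond order at the transition state, and N4-C5 has covered 20% of the way to its product bond order. The blind forecast that C2-C1 would be further along than N4-C5 at the transition state has the numbers leaning in its favour: they put C2-C1 ahead, though not by enough on every measure for a firm call. The two forming bonds have made 26% of their change in bond order on average at the transition state, and the transition state is early. In the drawn multiple bonds I read C2-N3 with a bond order of 1.43 at the transition state and C1-C5 with a bond order of 2.53. I commit to the sequence now: along the path C2-C1 changes before N4-C5. Along the path the bonds change in one stage. The imaginary mode adds one detail: C2-C1 makes up 84% of the stretching of the two forming bonds in the imaginary mode.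

Now the height of the pass. Unless something else is named, barriers are counted from the complex of the two partners and given in electronic energy with zero-point energy, in the gas phase, at ωB97M-V/def2-TZVP//B3LYP-D3(BJ)/def2-SVP. The calculation gives a barrier of 13.2 kcal/mol in electronic energy with zero-point energy above the complex of the two partners at ωB97M-V/def2-TZVP//B3LYP-D3(BJ)/def2-SVP in the gas phase. The blind forecast of 14.0 kcal/mol for the barrier in electronic energy with zero-point energy above the complex of the two partners at ωB97M-V/def2-TZVP//B3LYP-D3(BJ)/def2-SVP in the gas phase was 0.8 kcal/mol too high, which counts as a hit.

Which frontier pairing sits closer? The gap from the HOMO of partner A to the LUMO of partner B at B3LYP-D3(BJ)/def2-SVP, 6.6 eV, is larger than the gap from the HOMO of partner B to the LUMO of partner A at B3LYP-D3(BJ)/def2-SVP, 5.7 eV. What does bending each partner into shape cost? The electronic distortion energy of partner B at B3LYP-D3(BJ)/def2-SVP in the gas phase, 8.5 kcal/mol, is smaller than that of partner A, 12.5 kcal/mol. Set against that stands an electronic interaction energy of -14.7 kcal/mol between the two distorted partners at the transition state at B3LYP-D3(BJ)/def2-SVP in the gas phase.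

Where does the step end? The ring closes with a reaction energy of -52.9 kcal/mol in electronic energy with zero-point energy between the minima at the two ends of the path at ωB97M-V/def2-TZVP//B3LYP-D3(BJ)/def2-SVP in the gas phase.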